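`C/[N+:7]([CH2-:6])=[CH:8]\c1ccc(F)cc1.CS[C:9]#[CH:5]`

What does exchanging the 4-fluorophenyl group on C8 for a vinyl group do to the barrier of this cycloaddition and to its transition state?

The 4-fluorophenyl member is drawn as `C/[N+:7]([CH2-:6])=[CH:8]\c1ccc(F)cc1.CS[C:9]#[CH:5]>>CS[C:9]1=[CH:5][C@H:8](c2ccc(F)cc2)[N:7](C)[CH2:6]1`. The vinyl member starts from `C=C/[CH:8]=[N+:7](/[CH2-:6])C` and meets the same alkyne, `[CH:5]#[C:9]SC`. C8 carries the varied group and one hydrogen. C6 is a methylene end, N7 between them carries a methyl group, C9 carries the methylthio group and C5 carries one hydrogen. Two bonds form, C8-C5 and C6-C9, and the drawn product has a ring of five atoms. C8-N7 drops to a single bond, and C5-C9 drops from a triple to a double bond. The change thus sits directly on an atom that gains a bond.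

From the structures one would expect both groups to conjugate with the dipole. The forecaster reasoned that the vinyl group would extend the conjugation at no cost and leave the approach to C8 open. The forecaster thought that the 4-fluorophenyl ring would conjugate less completely and would fill the space near C8. Its fluorine should pull electron density away from the dipole. The forecaster concluded that the vinyl member would have the lower barrier and that a definite gap would separate the two barriers.

The setting, unless another is named: electronic energy, ωB97M-V/def2-TZVP//B3LYP-D3(BJ)/def2-SVP, the gas phase; a barrier is measured from the separated molecules. The blind forecast that the vinyl member would have the lower barrier does not hold: the barrier in electronic energy above the separated molecules at ωB97M-V/def2-TZVP//B3LYP-D3(BJ)/def2-SVP in the gas phase for the vinyl member, -3.6 kcal/mol, is higher than that for the 4-fluorophenyl member, -4.9 kcal/mol. On the size of the gap, the blind forecast of 1.5 kcal/mol for the gap by which the vinyl member would lie below the other, both barriers taken in electronic energy above the separated molecules at ωB97M-V/def2-TZVP//B3LYP-D3(BJ)/def2-SVP in the gas phase, came out 2.8 kcal/mol too large. Set side by side, the barrier in electronic energy above the separated molecules at ωB97M-V/def2-TZVP//B3LYP-D3(BJ)/def2-SVP in the gas phase of the 4-fluorophenyl member lies 1.3 kcal/mol below that of the vinyl member.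

The charges are IAO charges and the bond orders are of Wiberg's kind, in the IAO basis, at B3LYP-D3(BJ)/def2-SVP. The group stands on C8. The next bond to ask about is C8-C5. The vinyl member shows a C8-C5 distance of 2.43 Å at the transition state of the vinyl member, and the 4-fluorophenyl member shows a C8-C5 distance of 2.46 Å at the transition state of the 4-fluorophenyl member. The other new bond, C6-C9, joins the methylene end to the carbon that bears sulfur. C6-C9 at the transition state of the vinyl member, 2.49 Å, is shorter than that bond at the transition state of the 4-fluorophenyl member, 2.56 Å.

Within the vinyl member, C8-C5 at the transition state of the vinyl member, 2.43 Å, is shorter than C6-C9, 2.49 Å, and at the transition state of the vinyl member, C8-C5 and C6-C9 are about equally far along. In the 4-fluorophenyl member, C6-C9 at the transition state of the 4-fluorophenyl member, 2.56 Å, is longer than C8-C5, 2.46 Å. As to the place of the saddle point on the path, the transition state is early in both members. The two members are about the same in the charge on C8, the charge on C6, the charge on C5 and the charge on C9, all at the transition state.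

For the end of the step, the reaction energy in electronic energy between the separate, relaxed molecules of the two sides at ωB97M-V/def2-TZVP//B3LYP-D3(BJ)/def2-SVP in the gas phase for the 4-fluorophenyl member, -92.1 kcal/mol, is lower than that for the vinyl member, -85.9 kcal/mol. Taken at the level of the geometries, the barrier in electronic energy above the separated molecules at B3LYP-D3(BJ)/def2-SVP in the gas phase for the vinyl member, -5.3 kcal/mol, and that for the 4-fluorophenyl member, -6.3 kcal/mol, are about the same.

Which distance at the transition state goes with the lower barrier in this pair?

In this pair the lower barrier in electronic energy above the separated molecules at ωB97M-V/def2-TZVP//B3LYP-D3(BJ)/def2-SVP in the gas phase goes with the longer C6-C9 distance at the transition state.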